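Acetoxy member: `CC(=O)O[C:7]1=[C:3](C)[CH2:9][O:2][C:4](=O)[CH2:8]1>>CC(=O)O[C:7]([C:3](C)=[CH2:9])=[CH2:8].O=[C:4]=[O:2]`

3-methoxyphenyl member: `COc1cccc([C:7]2=[C:3](C)[CH2:9][O:2][C:4](=O)[CH2:8]2)c1>>COc1cccc([C:7]([C:3](C)=[CH2:9])=[CH2:8])c1.O=[C:4]=[O:2]`

Read from left to right, both reactions drawn here are of one class: each is a retro-hetero-Diels-Alder loss of carbon dioxide from a 3,6-dihydro-2-pyranone to a diene.

Same core in both reactions: a six-membered ring running C7, C3, C9, O2, C4, C8, with a double bond between C7 and C3, a methyl group on C3, and methylene groups at C9 and C8. C4 is the carbonyl carbon of a cyclic ester, and its ring oxygen O2 is joined to C9 on the other side. Two bonds break, C8-C4 and C9-O2, and the ring opens into two molecules. C8-C7 rises to a double bond. C3-C9 rises to a double bond. O2-C4 rises to a double bond. C7-C3 drops to a single bond.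

The one change is the group on C7. The acetoxy member has an acetoxy group there, attached through its ester oxygen. The 3-methoxyphenyl member has a benzene ring there, attached directly through a ring carbon, with the methoxy group meta to that attachment. C7 is an end of neither breaking bond; it stands right next to C8, which is an end of C8-C4.

Products: carbon dioxide, made of C4, O2 and the carbonyl oxygen, and a diene with the carbon chain C8, C7, C3, C9. That diene has methylene ends at C8 and C9, the methyl group on C3, and the varied group on C7.

Which barrier is the lower is said only for gaps over 1.0 kcal/mol; the zero of both barriers is the reactant at its lowest located minimum; the level and the medium stay the same throughout: B3LYP-D3(BJ)/def2-SVP, in the gas phase; both kinds of energy are asked on one set of geometries, optimised at B3LYP-D3(BJ)/def2-SVP, with the harmonic frequencies from there; a zero-point-corrected energy holds the electronic energy and the zero-point energy of the harmonic vibrations.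

For the acetoxy member the barrier in electronic energy is 39.4 kcal/mol, for the 3-methoxyphenyl member it is 36.4 kcal/mol, a gap of 3.0 kcal/mol with the 3-methoxyphenyl member as the lower.

In the zero-point-corrected energy the barrier is 36.9 kcal/mol for the acetoxy member and 34.3 kcal/mol for the 3-methoxyphenyl member; the 3-methoxyphenyl member's is the lower by 2.6 kcal/mol.

With the change of the kind of energy the acetoxy member's barrier moves by -2.5 kcal/mol and the 3-methoxyphenyl member's by -2.1 kcal/mol; the gap, the 3-methoxyphenyl member's barrier less the acetoxy member's, goes from -3.0 kcal/mol to -2.6 kcal/mol: a move of 0.4 kcal/mol.

For the 387 pairs counted in this class, which 306 reactions make up, barriers move by 2.5 kcal/mol in the median, gaps by 0.1 kcal/mol, each taken without its sign; in eight of ten pairs the gap moves by 0.4 kcal/mol at most; of the 267 pairs whose gap is called in electronic energy, the order is kept in the zero-point-corrected energy by 257, turned round by none and too close to call for 10; this pair is one of those counted.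

When a further pair of the class is taken up, the estimate of the gap in the zero-point-corrected energy is the gap in electronic energy, to within 0.4 kcal/mol in eight cases of ten; a barrier by itself moves by 2.5 kcal/mol in the median, at least twice as far as a gap (0.1 kcal/mol); what is counted is how the change of the kind of energy carries through a pair, not the error of the harmonic treatment.

The gap of this pair moves by 0.4 kcal/mol, which lies within the 0.4 kcal/mol of eight in ten; the order of the two holds, with the 3-methoxyphenyl member the lower in electronic energy as in the zero-point-corrected energy.

How often such an estimate holds was counted on some computed cases of the class; for further cases it may hold less often.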